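Consider the fragmentation `[H]/N=[CH:7]/[C:2](=N\[H])[N:5](C)[C:3](N)=O>>C[N:5]=[C:2]=N.[H]/N=[CH:7]\[C:3](N)=O`, in which one chain molecule gives two products. How high is the barrier above the reactant, and what is the reaction energy? The energies are electronic energies at B3LYP-D3/TZVP in the gas phase, each side as the set optimised it, each molecule on its own: the energies and the saddle point come from the RGD1 data set, which assigned the saddle point to this reaction with a trained classifier and reports no path followed from it at a DFT level. Ours are the bond orders (Wiberg, IAO basis) and the IAO charges, at B3LYP-D3(BJ)/def2-SVP on the set's geometries.

The solution begins with the drawn structures. In the reactant `[H]/N=[CH:7]/[C:2](=N\[H])[N:5](C)[C:3](N)=O`, C2 carries C7 and N5, and N5 carries the carbonyl carbon C3. In the products, C7 is bonded to C3 in `[H]/N=[CH:7]\[C:3](N)=O`, while N5 and C2 remain joined in `C[N:5]=[C:2]=N`. Three bonds are therefore at issue: C3-C7 forms, C2-C7 breaks, and N5-C3 breaks. The bond N5-C2, drawn single in the reactant, rises to a double bond in the product. The four reacting atoms C2, C7, C3 and N5 close a ring of four atoms at the transition state.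

What does that ring look like at the saddle point? The optimised structure has 1.84 Å for C3-C7 and 2.14 Å for C2-C7 and 1.54 Å for N5-C3 at the transition state. How far has each of the two breaking bonds changed there? In terms of bond order, C2-C7 stands at 74% of its change in bond order, and N5-C3 stands at 28% of its change in bond order. For the new bond, C3-C7 stands at 56% of its change in bond order. What has become of the bond that stays? The analysis assigns a bond order of 1.50 for N5-C2. How evenly are the changes shared, and where does the saddle point stand between the two sides? The computed measure is a synchronicity of 0.77 at the transition state, and the saddle point is central.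

How high, then, is the climb? The calculation finds a barrier above the reactant that comes to 81.9 kcal/mol. The balance between the two sides comes out as an 18.2 kcal/mol reaction energy. For the back reaction this leaves a 63.7 kcal/mol reverse barrier above the separate products.

The answer: a barrier of 81.9 kcal/mol above the reactant at B3LYP-D3/TZVP; a reaction energy of 18.2 kcal/mol at B3LYP-D3/TZVP.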